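`[O:9]=[CH2:5].C[C:3](C)([NH2:1])[CH3:4]`

Which atoms have to meet for this step to happen at all? At the saddle point the reacting atoms N1, H1, O9, C5, C4 and C3 form a ring of six. The two molecules that enter are `[O:9]=[CH2:5]` and `C[C:3](C)([NH2:1])[CH3:4]`; those that leave are `[OH:9][CH2:5][CH3:4]` and `C[C:3](C)=[NH:1]`.

What must change inside that ring can be read from the drawn structures. C5-C4 forms, and O9-H1 forms. C4-C3 breaks, and N1-H1 breaks. C3-N1 rises to a double bond, and C5-O9 drops to a single bond. A methyl group and a hydrogen atom pass from the amine to the aldehyde in the same step.

A sceptic asks next where the structures come from. The saddle point and the minima on both sides were optimised at B3LYP-D3(BJ)/def2-SVP; the other levels are single points on those structures. Then the convention has to be fixed: unless something else is named, an energy here is an electronic energy at B3LYP-D3(BJ)/def2-SVP in the gas phase, and a barrier is counted from the separated molecules.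

How high is the barrier, and how does the number depend on the level that is named with it? The shifts are what has to be known before the barriers themselves.

What does leaving the geometry's own level do? For the first of the other levels, set against B3LYP-D3(BJ)/def2-SVP, B3LYP/def2-SVP//B3LYP-D3(BJ)/def2-SVP raises the barrier, counted from the separated molecules, by 5.3 kcal/mol, both in electronic energy in the gas phase. For the second, set against B3LYP-D3(BJ)/def2-SVP, M06-2X/def2-TZVP//B3LYP-D3(BJ)/def2-SVP raises the barrier, counted from the separated molecules, by 8.6 kcal/mol, both in electronic energy in the gas phase.

Now the barriers, in the same order of levels: keeping the structures of the saddle point and of the minima on both sides as B3LYP-D3(BJ)/def2-SVP gave them, the barrier in electronic energy above the separated molecules in the gas phase is 53.0 kcal/mol at B3LYP-D3(BJ)/def2-SVP, 58.3 kcal/mol at B3LYP/def2-SVP and 61.6 kcal/mol at M06-2X/def2-TZVP.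

What remains to ask is where the two sides of the step stand against each other. The geometry's own level yields a reaction energy in electronic energy between the separate, relaxed molecules of the two sides at B3LYP-D3(BJ)/def2-SVP in the gas phase that comes to -1.8 kcal/mol. The first single point comes out with a reaction energy in electronic energy between the separate, relaxed molecules of the two sides at B3LYP/def2-SVP//B3LYP-D3(BJ)/def2-SVP in the gas phase that comes to -3.9 kcal/mol. The second single point has a reaction energy in electronic energy between the separate, relaxed molecules of the two sides at M06-2X/def2-TZVP//B3LYP-D3(BJ)/def2-SVP in the gas phase that comes to -3.2 kcal/mol.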